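Anyone holding only the drawing can see atoms, bonds and formal charges, and can see no energy and no distance. The step as drawn is `CC(C)[C@:2](C(C)(C)C)([C:1](=[O:6])[O-:5])[N+:10](=[O:7])[O-:4]>>CC(C)[C:2](C(C)(C)C)=[N+:10]([O-:7])[O-:4].[C:1](=[O:6])=[O:5]`. The step drawn here, read from left to right, is a loss of carbon dioxide from a nitroacetate anion. C2 carries an isopropyl group, a tert-butyl group, the nitro group through N10 and the carboxylate through C1. C1-C2 is the one bond drawn as breaking. On the right, C2 is double bonded to N10, N10-O7 has dropped to a single bond, C1-O5 has risen to a double bond, and C1 leaves with O5 and O6 as carbon dioxide. The drawing leaves three things open: how high the barrier stands, how long C1-C2 is at the transition state, and where on the path that point lies.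

What could be argued from the structures alone? The forecaster reasoned that the electron pair left on C2 would pass into the nitro group already at the transition state. It reasoned that this would spare the step much of the cost of separating charge. The forecaster also reasoned that flattening at the quaternary C2 should release energy stored in the reactant, and that this should lower the barrier. The forecaster inferred a figure for the barrier from these two arguments. The forecaster expected C1-C2 to be stretched at the transition state but still unbroken, with a stabilised carbanion forming on C2. The forecaster reasoned that both effects should make a product-like state accessible, and that the transition state would sit central on the path.

Before any height can be judged, its terms have to be fixed: the level is ωB97M-V/def2-TZVP//B3LYP-D3(BJ)/ma-def2-SVP (with p functions on hydrogen) in a conductor-like polarizable continuum model of water, the energies are given in electronic energy and a barrier is counted from the reactant at its lowest located minimum, unless something else is named; the geometries were optimised in that medium too. How high is the barrier, then? The calculation gives a barrier of 18.6 kcal/mol at ωB97M-V/def2-TZVP//B3LYP-D3(BJ)/ma-def2-SVP (with p functions on hydrogen) in a conductor-like polarizable continuum model of water, in electronic energy, above the reactant at its lowest located minimum. The blind forecast of 21.0 kcal/mol for the barrier in electronic energy above the reactant at its lowest located minimum at ωB97M-V/def2-TZVP//B3LYP-D3(BJ)/ma-def2-SVP (with p functions on hydrogen) in a conductor-like polarizable continuum model of water turned out 2.4 kcal/mol too high.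

What does the whole step cost from end to end? The computed balance is a 12.8 kcal/mol reaction energy at ωB97M-V/def2-TZVP//B3LYP-D3(BJ)/ma-def2-SVP (with p functions on hydrogen) in a conductor-like polarizable continuum model of water, in electronic energy, between the separate, relaxed molecules of the two sides. How many stages lie between the two ends? The path runs in one stage. The saddle point is characterised by a single imaginary frequency of 341i cm-1.

How long is the breaking bond at that point? The optimised path has C1-C2 measuring 1.60 Å at the reactant end of the path and C1-C2 measuring 2.33 Å at the transition state. The forecast of 2.05 Å for C1-C2 turned out 0.28 Å too short.

A distance leaves the bonding and the charges still to be asked about, and those need a definition: by bond order is meant the Wiberg bond order in the IAO basis, by charge the IAO charge, at B3LYP-D3(BJ)/ma-def2-SVP (with p functions on hydrogen). For the carbon leaving with O5 and O6, the path has C1 with a charge of 0.52 e at the reactant end of the path and C1 with a charge of 0.62 e at the transition state. For the carbon bearing the tert-butyl group, it has C2 with a charge of 0.00 e at the reactant end of the path and C2 with a charge of -0.08 e at the transition state.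

Where does that point lie on the path? The carbon dioxide unit shows an O5-C1 bond order of 1.80 and a C1-O6 bond order of 1.78. Around N10 stand a C2-N10 bond order of 1.27, an N10-O7 bond order of 1.27 and an N10-O4 bond order of 1.26. The breaking bond itself shows a C1-C2 bond order of 0.22. C1-C2 has covered 74% of the way to its product bond order. The blind forecast that the transition state would be central does not hold: the transition state is late.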